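`N#Cc1cccc(/[C:4](=[CH:8]/[CH:2]=[CH2:1])[CH:9]=[CH2:6])c1>>N#Cc1cccc([C:4]2=[CH:9][CH2:6][CH2:1][CH:2]=[CH:8]2)c1`

`C1COC(/[C:4](=[CH:8]/[CH:2]=[CH2:1])[CH:9]=[CH2:6])O1>>C1COC([C:4]2=[CH:9][CH2:6][CH2:1][CH:2]=[CH:8]2)O1`

The two reactions drawn here belong to one class: read from left to right, each is a 6 pi electrocyclic ring closure.

What stays the same in both reactions is an open chain of six carbons, running C1, C2, C8, C4, C9, C6, with double bonds from C1 to C2, from C8 to C4 and from C9 to C6. C1 and C6 are its two methylene ends. In the 3-cyanophenyl member and the 1,3-dioxolan-2-yl member alike, these ends join: C1-C6 forms, and no bond breaks. C1-C2 drops to a single bond, C8-C4 drops to a single bond, and C9-C6 drops to a single bond. C2-C8 rises to a double bond, and C4-C9 rises to a double bond. Each product is a cyclohexadiene, its two ring double bonds linked through a single bond.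

One group is changed, and it sits on C4, an inner atom of the chain and neither end of the new bond. C9 alone separates C4 from C6, while C8 and C2 separate C4 from C1. In the 3-cyanophenyl member, C4 carries a benzene ring with a cyano group at the meta position. In the 1,3-dioxolan-2-yl member, C4 carries a cyclic acetal: the carbon attached to C4 bears two oxygens, and a two-carbon bridge links them. In each product the group remains on C4.

Electronic energy and the gas phase hold for every barrier here; the geometries come from B3LYP-D3(BJ)/def2-SVP for both levels; a barrier means, for both members, the height above the reactant at its lowest located minimum; which barrier is the lower is said only for gaps over 1.0 kcal/mol.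

For the 3-cyanophenyl member the barrier at B3LYP-D3(BJ)/def2-SVP is 26.6 kcal/mol, for the 1,3-dioxolan-2-yl member it is 27.8 kcal/mol; the 3-cyanophenyl member's is the lower by 1.2 kcal/mol.

At ωB97M-V/def2-TZVP, the 3-cyanophenyl member has a barrier of 29.2 kcal/mol and the 1,3-dioxolan-2-yl member one of 29.7 kcal/mol: the two lie 0.5 kcal/mol apart, too close to call.

The barriers move by +2.6 kcal/mol for the 3-cyanophenyl member and by +1.9 kcal/mol for the 1,3-dioxolan-2-yl member between B3LYP-D3(BJ)/def2-SVP and ωB97M-V/def2-TZVP; taken as the 1,3-dioxolan-2-yl member's barrier less the 3-cyanophenyl member's, the gap is +1.2 kcal/mol at B3LYP-D3(BJ)/def2-SVP and +0.5 kcal/mol at ωB97M-V/def2-TZVP, a move of 0.7 kcal/mol.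

Over 108 counted pairs, made of 88 reactions of this class, a single barrier moves by a median of 2.4 kcal/mol, the gap of a pair by a median of 0.7 kcal/mol, signs left aside; eight of ten gaps keep within 1.4 kcal/mol; where the gap is called at B3LYP-D3(BJ)/def2-SVP, in 74 pairs, the order holds at ωB97M-V/def2-TZVP in 47, turns in none and is too close to call in 27; the count holds this pair too.

Turning to a further pair of the class, what the gap is at B3LYP-D3(BJ)/def2-SVP serves as the estimate at ωB97M-V/def2-TZVP, and 1.4 kcal/mol is what eight of ten keep within; against a gap's 0.7 kcal/mol, a barrier's own median move is 2.4 kcal/mol: twice as much or more; what is counted is how the change of level carries through a pair, not the error of either level.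

With 0.7 kcal/mol, the move of this pair's gap lies within the 1.4 kcal/mol that eight of ten keep; the 3-cyanophenyl member has the lower barrier at B3LYP-D3(BJ)/def2-SVP; at ωB97M-V/def2-TZVP the two are too close to call.

How often such an estimate holds was counted on some computed cases of the class; for further cases it may hold less often.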